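`[CH2:7]=[N+:8]=[N-:5].FC(F)[C:9]#[CH:2]>>FC(F)[C:9]1=[CH:2][N:5]=[N:8][CH2:7]1`

`CN(C)C(=O)[CH:7]=[N+:8]=[N-:5].FC(F)[C:9]#[CH:2]>>CN(C)C(=O)[C@H:7]1[N:8]=[N:5][CH:2]=[C:9]1C(F)F`

The two reactions drawn here belong to one class: read from left to right, each is a 1,3-dipolar cycloaddition of a diazo compound to an alkyne.

What stays the same in both reactions is the alkyne and the three-atom diazo unit. In the alkyne, the terminal carbon C2 bears a hydrogen and C9 bears a difluoromethyl group. In the diazo unit, C7 is doubly bonded to N8, which carries the formal positive charge, and N8 is bonded to the terminal N5, which carries the formal negative charge. In the hydrogen member the diazo compound is diazomethane, with two hydrogens on C7. In the dimethylcarbamoyl member one of those hydrogens is replaced by a dimethylcarbamoyl group, attached through its carbonyl carbon. That is the one group changed, and it stands directly on C7, an atom that gains a bond. In each member two bonds form, C7-C9 and N5-C2, and no bond is drawn as breaking. C7-N8 drops to a single bond, and C9-C2, a triple bond in the alkyne, is a double bond in the product. Each product is a neutral ring of five atoms, C7, N8, N5, C2 and C9, with double bonds N8-N5 and C9-C2. Its C7 is a methylene carbon in the hydrogen member; in the dimethylcarbamoyl member it holds one hydrogen and the dimethylcarbamoyl group.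

Electronic energy and the level B3LYP-D3(BJ)/def2-SVP hold for every barrier here; a gap is called only where it is larger than 1.0 kcal/mol; no structure is optimised anew in the solvent model: the geometries are the gas-phase ones; both members' barriers are counted from the separated molecules. In the gas phase the barrier is 7.1 kcal/mol for the hydrogen member and 11.8 kcal/mol for the dimethylcarbamoyl member: the two lie 4.7 kcal/mol apart, and the hydrogen member has the lower barrier. The barriers in a conductor-like polarizable continuum model of toluene are 8.1 kcal/mol for the hydrogen member and 13.2 kcal/mol for the dimethylcarbamoyl member; the gap is 5.1 kcal/mol, and the lower barrier is the hydrogen member's. Going from the gas phase to the conductor-like model of toluene, the barrier of the hydrogen member moves by +1.0 kcal/mol, that of the dimethylcarbamoyl member by +1.4 kcal/mol; taken as the dimethylcarbamoyl member's barrier less the hydrogen member's, the gap is +4.7 kcal/mol in the gas phase and +5.1 kcal/mol in the conductor-like model of toluene, a move of 0.4 kcal/mol. For the 326 pairs counted in this class, which 312 reactions make up, a gap moves by 0.3 kcal/mol in the median where a barrier moves by 0.9 kcal/mol (sizes alone), and by 0.7 kcal/mol or less in eight pairs of ten; among the 225 pairs with a called gap in the gas phase the order is the same in the conductor-like model of toluene for 211, the other way round for none and too close to call for 14; the count holds this pair too. If a further pair of this class is in question, the estimate of the gap in the conductor-like model of toluene is the gap in the gas phase, to within 0.7 kcal/mol in eight cases of ten; against a gap's 0.3 kcal/mol, a barrier's own median move is 0.9 kcal/mol: twice as much or more; none of these numbers says how accurate the continuum model is. Here the gap moves by 0.4 kcal/mol and so lies within the 0.7 kcal/mol that eight of ten keep; the order of the two holds, with the hydrogen member the lower in the gas phase as in the conductor-like model of toluene.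

How often such an estimate holds was counted on some computed cases of the class; for further cases it may hold less often.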